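How high is the barrier when an iridium hydride meets an aryl chloromethyl ketone? The drawing sets that ketone on a benzene ring, itself bonded to a nitrogen of a dimethylated triazine ring, beside an iridium complex: `CC1(C)N=C(N)N=C([NH2:4])N1c1cccc([C:3](CCl)=[O:8])c1.[IrH+:5]<-1<-2<-3<-4<-5(<-[c]6(C)[c]1(C)[c]2([c]3(C)[c-]46C)C)[N:2](S(=[O:7])(C)=O)CC[NH2:1]5>>CC1(C)N=C(N)N=C([NH2:4])N1c1cccc([C@@H:3](CCl)[OH:8])c1.[Ir+:5]<-1<-2<-3<-45([NH:1]CC[N:2]5S(=[O:7])(C)=O)<-[c]5(C)[c]4(C)[c-]3(C)[c]2([c]15C)C`. The step is the reduction of a carbonyl group by an iridium hydride and the amine bound beside it. The ligands on Ir5 at the start include pentamethylcyclopentadienyl and a mesylated ethylenediamine, beside the hydride H5. Both geometries and energies were obtained with OrbMol v2 (a neural network potential). By the drawing, C3-H5 and O8-H1 form while Ir5-H5 and N1-H1 break. This is one step of the cycle, from a complex treated as already formed. The whole is neutral, as the charges drawn on the metal and on its ring cancel, and the two molecules make up a single complex at the start and at the end.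

The forecaster had the drawing, the kind of step, the method and a note on the starting form, and no number. The forecaster took H5 to be a strong hydride donor, with the electron-rich methylated ring pushing density onto the metal, and held H1 to be acidic through the coordination of N1 to iridium. The mesyl group on N2 was thought to temper the hydride a little while stabilising the amido product. The chloromethyl group and the electron-poor aryl ring were both seen to activate C3, which pointed to a low barrier and an early, reactant-like saddle point. The transfer was pictured as concerted but asynchronous, with hydride well ahead of proton and H1 staying on N1 for much of the way. A hold of H4 on the sulfonyl O7 was thought likely to deepen the starting minimum and to keep the barrier from being very small. The forecaster weighed the loss of the carbon-oxygen pi bond and of the metal hydride against the new carbon-hydrogen and oxygen-hydrogen bonds, and judged that the activated ketone and stabilised amido tipped the balance slightly downhill. At the saddle point H5 was pictured as only a little stretched from the metal and still far from C3.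

OrbMol v2 aims to copy ωB97M-V/def2-TZVPD, and a small network trained at this level on similar steps corrected the electronic energies. Zero-point energy is missing from the electronic energies, while a hydrogen moves in this step. Energies are gas-phase electronic energy, counted from the starting form. This step has a barrier that comes to 14.3 kcal/mol. Just one starting conformer and arrangement of the partners was followed. On the barrier the forecaster offered 8.0 kcal/mol, which is 6.3 kcal/mol too low. The second minimum sits 2.7 kcal/mol below the first, and the guess for the end minus the start, -3.0 kcal/mol, lay 0.3 kcal/mol too low.

At the transition state the hydride lies nearer to carbon than to the metal but still bridges both, and the proton is on the move. C3-H5 is 1.22 Å in the transition structure and 1.10 Å in the product form, and on C3-H5 in the transition state the forecaster said 1.60 Å, which is 0.38 Å too long. In the reactant form Ir5-H5 is 1.59 Å, at the saddle point 1.94 Å, and the guess for Ir5-H5 at the transition state, 1.72 Å, lay 0.22 Å too short. N1-H1 is 1.02 Å in the reactant form and 1.13 Å in the transition state, and the angle N1-H1-O8 measures 162° in the transition structure. In the product form O8-H1 is 0.98 Å, and no length is given for O8-H1 at the saddle point, where the method is less sure. O8-C3 is 1.32 Å in the transition structure, against 1.21 Å in the reactant form and 1.41 Å in the product form. At the transition state Ir5-N1 is 2.10 Å; it is 2.15 Å in the reactant form and 1.98 Å in the product form, and Ir5-N2 goes from 2.13 Å in the reactant form to 2.09 Å at the saddle point and to 2.02 Å in the product form. The distance H4···O7 is 1.9 Å in the reactant form, 2.1 Å at the saddle point and 2.2 Å in the product form.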